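`CO[B:5](OC)[CH2:6]/[CH:4]=[CH:3]/c1ccccn1`

Boron B5 carries two methoxy groups and sits on the methylene carbon C6, which is joined to C4. C4 and C3 share the double bond, and C3 bears the pyridyl ring. The reaction under study is `CO[B:5](OC)[CH2:6]/[CH:4]=[CH:3]/c1ccccn1>>CO[B:5](OC)[C@H:3](c1ccccn1)[CH:4]=[CH2:6]`. As drawn, from left to right, this step is a 1,3-borotropic shift of an allylboron compound. Here B5-C3 forms and B5-C6 breaks, while C4-C3 drops to a single bond and C6-C4 rises to a double bond. In the product, C3 bears boron, the ring and a vinyl group.

The forecaster pictured a cyclic transition state in which the empty p orbital on boron would bridge C6 and C3. The forecaster reasoned that the oxygen lone pairs would donate into that orbital, and it thought that boron would have to give up this donation to engage both carbons. The forecaster concluded that this loss would raise the barrier. Conjugation of the ring with the alkene should keep the reactant low in energy, and the ring nitrogen should give boron no assistance. For the reaction energy, the forecaster reasoned that the product would lose the conjugation of alkene and ring, and it thought that the carbon-boron bond would be weaker on the more substituted carbon. The forecaster expected the step to end above its starting point.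

How high is the barrier? The level is ωB97M-V/def2-TZVP//B3LYP-D3(BJ)/def2-SVP in the gas phase and the energies are given in electronic energy, unless something else is named; a barrier is counted from the reactant at its lowest located minimum. The calculation gives a 39.1 kcal/mol barrier in electronic energy above the reactant at its lowest located minimum at ωB97M-V/def2-TZVP//B3LYP-D3(BJ)/def2-SVP in the gas phase. The blind forecast of 31.0 kcal/mol for the barrier in electronic energy above the reactant at its lowest located minimum at ωB97M-V/def2-TZVP//B3LYP-D3(BJ)/def2-SVP in the gas phase lies 8.1 kcal/mol under the calculated value.

This electronic figure is one of several for the same saddle point. Zero-point energy is the vibrational energy that every molecule retains in its lowest vibrational state. With that term included, the step has a 38.0 kcal/mol barrier in electronic energy with zero-point energy above the reactant at its lowest located minimum at ωB97M-V/def2-TZVP//B3LYP-D3(BJ)/def2-SVP in the gas phase. In enthalpy, the step shows a 37.5 kcal/mol barrier in enthalpy above the reactant at its lowest located minimum at ωB97M-V/def2-TZVP//B3LYP-D3(BJ)/def2-SVP in the gas phase. The harmonic treatment yields a 40.5 kcal/mol barrier in free energy (harmonic, 1 atm) above the reactant at its lowest located minimum at ωB97M-V/def2-TZVP//B3LYP-D3(BJ)/def2-SVP in the gas phase. Handling the low modes after Grimme yields a 39.3 kcal/mol barrier in free energy (low modes after Grimme, 1 atm) above the reactant at its lowest located minimum at ωB97M-V/def2-TZVP//B3LYP-D3(BJ)/def2-SVP in the gas phase. For the other standard state, the calculation has a 40.5 kcal/mol barrier in free energy (harmonic, 1 M) above the reactant at its lowest located minimum at ωB97M-V/def2-TZVP//B3LYP-D3(BJ)/def2-SVP in the gas phase and a 39.3 kcal/mol barrier in free energy (low modes after Grimme, 1 M) above the reactant at its lowest located minimum at ωB97M-V/def2-TZVP//B3LYP-D3(BJ)/def2-SVP in the gas phase.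

The geometries can stay fixed while the method changes: the barrier in electronic energy above the reactant at its lowest located minimum in the gas phase, always with the saddle point and the minima on both sides as optimised at B3LYP-D3(BJ)/def2-SVP, comes to 39.6 kcal/mol at B3LYP-D3(BJ)/def2-SVP, 42.2 kcal/mol at B3LYP-D3(BJ)/def2-TZVP, 37.3 kcal/mol at M06-2X/6-311+G(d,p), 40.1 kcal/mol at ωB97X-D/6-311+G(d,p) and 39.1 kcal/mol at ωB97M-V/def2-TZVP. Starting from the level of the geometries, in electronic energy in the gas phase, the change from B3LYP-D3(BJ)/def2-SVP to B3LYP-D3(BJ)/def2-TZVP//B3LYP-D3(BJ)/def2-SVP raises the barrier, counted from the reactant at its lowest located minimum, by 2.5 kcal/mol. Next, in electronic energy in the gas phase, the change from B3LYP-D3(BJ)/def2-SVP to M06-2X/6-311+G(d,p)//B3LYP-D3(BJ)/def2-SVP lowers the barrier, counted from the reactant at its lowest located minimum, by 2.3 kcal/mol. The remaining comparison is this: in electronic energy in the gas phase, the change from B3LYP-D3(BJ)/def2-SVP to ωB97X-D/6-311+G(d,p)//B3LYP-D3(BJ)/def2-SVP moves the barrier, counted from the reactant at its lowest located minimum, by 0.4 kcal/mol, which counts as about the same.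

Solvent enters last. For acetonitrile, going from the gas phase to a conductor-like polarizable continuum model of acetonitrile at B3LYP-D3(BJ)/def2-SVP, in electronic energy, moves the barrier, counted from the reactant at its lowest located minimum, by 0.3 kcal/mol, which counts as about the same, and going from the gas phase to the SMD (solvation model based on density) continuum model of acetonitrile at B3LYP-D3(BJ)/def2-SVP, in electronic energy, moves the barrier, counted from the reactant at its lowest located minimum, by 0.8 kcal/mol, which counts as about the same. For toluene, going from the gas phase to a conductor-like polarizable continuum model of toluene at B3LYP-D3(BJ)/def2-SVP, in electronic energy, moves the barrier, counted from the reactant at its lowest located minimum, by 0.1 kcal/mol, which counts as about the same, and going from the gas phase to the SMD (solvation model based on density) continuum model of toluene at B3LYP-D3(BJ)/def2-SVP, in electronic energy, moves the barrier, counted from the reactant at its lowest located minimum, by 0.6 kcal/mol, which counts as about the same.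

Where does the step lead? The path has a reaction energy of 7.8 kcal/mol in electronic energy between the minima at the two ends of the path at ωB97M-V/def2-TZVP//B3LYP-D3(BJ)/def2-SVP in the gas phase. The path also shows a reaction energy of 8.8 kcal/mol in electronic energy between the minima at the two ends of the path at B3LYP-D3(BJ)/def2-SVP in the gas phase. The two sides have a reaction energy of 2.9 kcal/mol in electronic energy between the separate, relaxed molecules of the two sides at ωB97M-V/def2-TZVP//B3LYP-D3(BJ)/def2-SVP in the gas phase. The blind forecast of 3.0 kcal/mol for the reaction energy in electronic energy between the separate, relaxed molecules of the two sides at ωB97M-V/def2-TZVP//B3LYP-D3(BJ)/def2-SVP in the gas phase lies 0.1 kcal/mol over the calculated value and counts as a hit.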